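The step as drawn: `C=C[C:8]([CH:7]=[CH2:4])=[O:3].C/[CH:2]=[CH:1]/C>>C=C[C:8]1=[CH:7][CH2:4][C@@H:2](C)[C@H:1](C)[O:3]1`. The forecaster pictured an oxa-diene along C4, C7, C8 and O3, with the alkene as the two-atom partner. As drawn, from left to right, this step is a hetero-Diels-Alder reaction of a heterodiene with an alkene. Before going on I name the molecules: partner A is `C=C[C:8](=[O:3])[CH:7]=[CH2:4]`, which bears O3, C4, C7 and C8, and partner B is `C/[CH:2]=[CH:1]/C`, which bears C1 and C2.

I read the drawing next. C4 is the terminal methylene of a vinyl arm. C7 is the inner carbon of that arm. C8 carries O3 and the second vinyl group. C1 and C2 each carry one methyl group. Two bonds form, C4-C2 and O3-C1, and a ring of six atoms closes as drawn. C7-C8 rises to a double bond. C4-C7 drops to a single bond. C8-O3 drops to a single bond. C2-C1 drops to a single bond.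

Now I follow the forecast. The forecaster reasoned that this pairing would have no strong push-pull. The forecaster judged that ring closure would trade a carbonyl pi bond for a weaker carbon-oxygen sigma bond. From these two points it expected a climb above that of a normal all-carbon ring closure. The forecaster expected the two forming bonds to be quite unequal. It reasoned that the oxygen end would be hard. It thought that the second vinyl group would delocalise that end of the diene. The forecaster concluded that O3-C1 would stay long at the saddle. It thought that the methyl group on C2 would keep C4-C2 from closing too tightly. The forecaster judged that a mildly downhill step with such a climb should have a central transition state.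

Now the calculation. I go to the saddle point. The optimised structure has a single imaginary frequency of 478i cm-1. The path runs in one stage. The reacting atoms form a ring of six atoms there.

I take the carbon-carbon contact. I anchor on the finished ring, which has C4-C2 measuring 1.54 Å at the product end of the path. Back on the path, the optimised saddle point has C4-C2 measuring 2.06 Å at the transition state. The forecast of 2.05 Å for C4-C2 turned out 0.01 Å too short, which counts as a hit.

The oxygen side gets the same treatment. The finished ring has O3-C1 measuring 1.43 Å at the product end of the path. The saddle point has O3-C1 measuring 2.15 Å at the transition state. The forecast of 2.45 Å for O3-C1 turned out 0.30 Å too long.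

Now I count bonds, and one convention comes in: charges are IAO charges and bond orders are Wiberg bond orders in the IAO basis, at B3LYP-D3(BJ)/def2-SVP. I read a bond order of 0.46 for C4-C2 at the transition state and a bond order of 0.29 for O3-C1. The old framework shows a bond order of 1.31 for C7-C8 and a bond order of 1.41 for C4-C7. Beside these stand a bond order of 1.46 for C8-O3 and a bond order of 1.43 for C2-C1.

How far have the forming bonds come? C4-C2 has covered 46% of the way to its product bond order, and O3-C1 has covered 31% of the way to its product bond order. On average the two forming bonds stand at 39% of their change in bond order. The blind forecast that the transition state would be central does not hold: this is an early transition state.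

Where does the charge go? Partner B has given up 0.22 e of charge at the transition state, and partner A has taken up 0.22 e of charge at the transition state. What about the orbitals? The gap from the HOMO of partner A to the LUMO of partner B at B3LYP-D3(BJ)/def2-SVP, 7.7 eV, is larger than the gap from the HOMO of partner B to the LUMO of partner A at B3LYP-D3(BJ)/def2-SVP, 4.3 eV.

Energies come next, and I fix the convention: unless something else is named, barriers are counted from the complex of the two partners and given in electronic energy, in the gas phase, at PBE0-D3(BJ)/def2-TZVP//B3LYP-D3(BJ)/def2-SVP. What does it cost to bend the partners? The electronic distortion energy of partner B at B3LYP-D3(BJ)/def2-SVP in the gas phase, 11.8 kcal/mol, is smaller than that of partner A, 16.4 kcal/mol. And what do the bent partners get back? The calculation gives an electronic interaction energy of -13.7 kcal/mol between the two distorted partners at the transition state at B3LYP-D3(BJ)/def2-SVP in the gas phase.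

I look across the whole path and note a reaction energy of -33.0 kcal/mol between the minima at the two ends of the path, in electronic energy at PBE0-D3(BJ)/def2-TZVP//B3LYP-D3(BJ)/def2-SVP in the gas phase.

Two counts of the climb remain. One of them is a 14.6 kcal/mol barrier above the separated molecules, in electronic energy at B3LYP-D3(BJ)/def2-SVP in the gas phase.

The climb I care about comes out as a 19.6 kcal/mol barrier above the complex of the two partners, in electronic energy at PBE0-D3(BJ)/def2-TZVP//B3LYP-D3(BJ)/def2-SVP in the gas phase. The blind forecast of 28.0 kcal/mol for the barrier in electronic energy above the complex of the two partners at PBE0-D3(BJ)/def2-TZVP//B3LYP-D3(BJ)/def2-SVP in the gas phase turned out 8.4 kcal/mol too high.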